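The forecaster in this case had the structures, the bonds that change, the level and the medium; it had no energy, no length and no bond order from the calculation. Before it lay the step as drawn: `C/[CH:2]=[CH:9]/[CH2:7][O:1]/[CH:6]=[CH:8]/c1ccc([N+](=O)[O-])cc1>>C[C@H:2]([CH:9]=[CH2:7])[C@H:8](c1ccc([N+](=O)[O-])cc1)[CH:6]=[O:1]`.

As drawn, from left to right, this step is a Claisen-type [3,3]-sigmatropic rearrangement of an allyl vinyl or allyl aryl ether, sulfide or amine.

The drawing shows O1 joined to two carbons. On one side stands C6, double-bonded to C8, and C8 bears the nitrophenyl group. On the other side stands C7, joined to C9, and C9 is double-bonded to C2, which bears the methyl group. The atoms C8, C6, O1, C7, C9 and C2 thus form a chain of six, with C8 and C2 at its ends. The bond C8-C2 forms between those ends, and O1-C7 breaks. In the drawn product, C6-O1 rises to a double bond and C7-C9 rises to a double bond, while C8-C6 drops to a single bond and C9-C2 drops to a single bond. The oxygen ends up in an aldehyde group.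

The forecaster reasoned that conjugation of the nitrophenyl group with the vinyl ether should steady the starting material. That conjugation was expected to be lost as C8 pyramidalized, and this loss would raise the barrier somewhat. The methyl group on C2 was expected to add mild resistance at the new bond. The forecaster concluded that the barrier should lie close to that of simple allyl vinyl ethers, slightly raised. An aryl group on C8 was expected to stabilize partial radical or anionic character there. The forecaster inferred that bond breaking would run ahead of bond making. One would then expect a carbon-oxygen bond well on the way to breaking at the saddle point. One would also expect a long carbon-carbon bond there. The forecaster judged that the transition state would nonetheless sit roughly midway along the reaction coordinate overall. The forecaster guessed a figure for the barrier and for each of the two lengths.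

Geometry is the first thing to examine. The reacting atoms form a ring of six atoms at the saddle point, lying roughly as in the chair form of cyclohexane. For the bond that breaks, the optimised structures have O1-C7 measuring 1.43 Å at the reactant end of the path, and then O1-C7 measuring 2.05 Å at the transition state. The forecast of 1.95 Å for O1-C7 came out 0.10 Å too short, which counts as a hit. Of the bond that forms, the geometry shows C8-C2 measuring 1.55 Å at the product end of the path and C8-C2 measuring 2.45 Å at the transition state. The forecast of 2.40 Å for C8-C2 came out 0.05 Å too short, which counts as a hit.

How high does the saddle point stand? The level is M06-2X/def2-TZVP//B3LYP-D3(BJ)/def2-SVP in the gas phase, the energies are given in free energy (low modes after Grimme, 1 M) and a barrier is counted from the minimum at the reactant end of the path, unless something else is named. The calculation gives a barrier of 31.3 kcal/mol at M06-2X/def2-TZVP//B3LYP-D3(BJ)/def2-SVP in the gas phase, in free energy (low modes after Grimme, 1 M), above the minimum at the reactant end of the path. The blind forecast of 31.0 kcal/mol for the barrier in free energy (low modes after Grimme, 1 M) above the minimum at the reactant end of the path at M06-2X/def2-TZVP//B3LYP-D3(BJ)/def2-SVP in the gas phase came out 0.3 kcal/mol too low, which counts as a hit. The step as a whole carries a -8.8 kcal/mol reaction energy at M06-2X/def2-TZVP//B3LYP-D3(BJ)/def2-SVP in the gas phase, in free energy (low modes after Grimme, 1 M), between the minima at the two ends of the path.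

There remains the look of the transition state, and that question needs a measure of bonding. The bond orders are of Wiberg's kind, in the IAO basis and the charges are IAO charges, at B3LYP-D3(BJ)/def2-SVP. The two bonds drawn as broken and made carry a bond order of 0.33 for O1-C7 at the transition state and a bond order of 0.25 for C8-C2. Two other bonds of the ring show a bond order of 1.49 for C6-O1 and a bond order of 1.45 for C7-C9. The remaining pair shows a bond order of 1.39 for C8-C6 and a bond order of 1.48 for C9-C2. The oxygen atom of the breaking bond carries a charge of -0.31 e on O1 at the reactant end of the path, then a charge of -0.42 e on O1 at the transition state. The carbon on the other side of that bond carries a charge of -0.04 e on C7 at the reactant end of the path, then a charge of -0.13 e on C7 at the transition state.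

Progress along each bond can be stated directly. O1-C7 has covered 65% of the way to its product bond order, and C8-C2 has covered 27% of the way to its product bond order. The two forming and breaking bonds have made 46% of their change in bond order on average, with a synchronicity of 0.58 at the transition state. The path runs in one stage. The blind forecast that the transition state would be central holds: the saddle point is central.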